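`C[NH:7][C:3](=[O:1])/[C:2](N)=[N:8]\O`

The bonds to make and break, N7-N8 and N7-C3, can be read off the drawing: `C[NH:7][C:3](=[O:1])/[C:2](N)=[N:8]\O>>C[NH:7][N:8](O)[C:2](N)=[C:3]=[O:1]`. The steps of one class all share one pattern of changing bonds between the same elements; in this step a nitrogen-nitrogen bond forms, a carbon-nitrogen bond breaks, a carbon-carbon single bond becomes a double bond and a carbon-nitrogen double bond becomes a single bond; the members are steps that start from one molecule, taken from a public data set and computed anew. In the steps of one class the same bonds change and the same ones share an atom; the members have at most 9 non-hydrogen atoms.

The starting material is one small open-chain molecule, built around the C3-C2 bond. C3 is the carbonyl carbon of a secondary amide: it carries O1 by a double bond and N7 by a single bond. N7 carries a methyl group and one hydrogen. C2 carries a primary amino group and is double-bonded to N8, and N8 carries a hydroxyl group. That end of the molecule is an amidoxime. N7 starts on C3 and ends on N8, two atoms along the chain. On the labels, N7-C3 is the carbon-nitrogen bond that breaks, and it is the amide bond itself. C3-C2 rises to a double bond. C2-N8 drops to a single bond. At the saddle point N7, C3, C2 and N8 form a ring of four atoms, with O1 outside it. The product is a ketene: C3 now bears C2 and O1 and nothing else, by a double bond to each. C2 bears its amino group and a single bond to N8. The new N7-N8 bond makes a hydrazine, with the methyl group on one nitrogen and the hydroxyl group on the other.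

One level throughout, B3LYP-D3(BJ)/def2-SVP, geometries and harmonic frequencies included; 298.15 K, an ideal gas at 1 atm; in this class one molecule passes through the saddle point; each barrier is taken from the minimum at the reactant end of the path. Three terms lead from the electronic barrier to the free energy of activation: zero-point energy, thermal enthalpy, and minus the temperature times the entropy, each as a change. This step's barrier goes from 85.9 kcal/mol in electronic energy to 84.2 kcal/mol in free energy: by -1.7 kcal/mol. In the 56 steps counted for this class the median correction is -1.5 kcal/mol, four in five from -2.5 kcal/mol to -0.6 kcal/mol; this step's correction lies inside that range. A margin of 1.0 kcal/mol around the electronic barrier less 1.5 kcal/mol took in at least four in five of these steps: keep it for a further step. What the median correction gives here, 84.4 kcal/mol, misses the computed 84.2 kcal/mol by 0.2 kcal/mol: inside the margin.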